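`C[N-:6][N+:9]#[C:4]C(F)(F)F.C1[CH:5]=[CH:2]1>>C[N:6]1[N:9]=[C:4](C(F)(F)F)[C@H:5]2C[C@@H:2]12`

`C[N-:6][N+:9]#[C:4]c1ccc(F)cc1.C1[CH:5]=[CH:2]1>>C[N:6]1[N:9]=[C:4](c2ccc(F)cc2)[C@H:5]2C[C@@H:2]12`

The two reactions shown share their class: either one, taken from left to right as drawn, is a 1,3-dipolar cycloaddition of a nitrile imine to an alkene.

Swap one group and one drawing becomes the other: the trifluoromethyl member has a trifluoromethyl group on C4, and the 4-fluorophenyl member has a 4-fluorophenyl group there. On the left-hand side of each reaction stand two molecules: the nitrile imine, with a negative charge on N6 and a positive charge on N9, and cyclopropene, whose C5-C2 double bond lies in a three-membered ring. On the right-hand side stands one neutral molecule, with a new five-membered ring of N6, N9, C4, C5 and C2, fused to the three-membered ring at C5-C2. In both members two bonds form: C4-C5 and N6-C2. C5-C2 drops to a single bond. C4-N9 is drawn as a triple bond on the left-hand side and as a double bond on the right-hand side. The two formal charges are gone. C4 is itself an atom whose bonds change, and the varied group is attached directly to it on both sides: at the end of the open chain on the left, on the new ring on the right. In the 4-fluorophenyl member, the fluorine sits on the benzene ring carbon opposite the one bonded to C4.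

Reaction energies are ranked with their signs, the more negative being the lower, and not ranked at 1.0 kcal/mol or less apart; neither the level nor the medium changes: each number is a reaction energy at B3LYP-D3(BJ)/def2-SVP in the gas phase; right-hand side less left-hand side, taken between the separate, relaxed molecules of the two sides: that is either member's reaction energy; the same structures, optimised at B3LYP-D3(BJ)/def2-SVP, are used for both kinds of energy, and the harmonic frequencies come from that level; each free energy is that of ideal gases at 1 atm and 298.15 K; both reactions join two molecules into one; the entropy lost with the free motion of two molecules enters only the free energy, with a plus sign.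

For the reaction energy in electronic energy the calculation returns -96.7 kcal/mol for the trifluoromethyl member and -93.3 kcal/mol for the 4-fluorophenyl member; the two differ by 3.4 kcal/mol, with the trifluoromethyl member the lower.

In free energy, -77.2 kcal/mol is computed as the reaction energy of the trifluoromethyl member, -73.5 kcal/mol as that of the 4-fluorophenyl member: a difference of 3.7 kcal/mol, and the trifluoromethyl member lies lower.

Run the 4-fluorophenyl member's reaction forwards and the trifluoromethyl member's backwards, on paper: the energy of that exchange is the 4-fluorophenyl member's reaction energy less the trifluoromethyl member's.

The shifts from electronic energy to free energy are +19.5 kcal/mol (the trifluoromethyl member) and +19.8 kcal/mol (the 4-fluorophenyl member); the difference was +3.4 kcal/mol and becomes +3.7 kcal/mol: a change of 0.3 kcal/mol.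

In this class, where 149 pairs of 178 reactions are counted, one reaction energy shifts by 19.2 kcal/mol and a pair's difference by 0.4 kcal/mol (median sizes); in eight pairs out of ten the difference changes by 0.8 kcal/mol at most; a lower member can be named in electronic energy in 101 pairs: in free energy the same member is lower in 93, the other in none, and the call is too close in 8; this pair is part of that count.

If the pair is a new one of this class, take the difference in free energy to be its value in electronic energy: within 0.8 kcal/mol of that value eight times out of ten; the lower member stays the lower in 93 of 101 pairs that can be ranked; one reaction energy alone shifts by 19.2 kcal/mol in the median, at least double the 0.4 kcal/mol of a difference; the 0.8 kcal/mol reflects how the differences scatter, not how accurate the harmonic treatment is.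

This pair: a change of 0.3 kcal/mol in the difference, within the 0.8 kcal/mol that covers eight pairs in ten; and the trifluoromethyl member keeps the lower reaction energy from electronic energy to free energy.

How often such an estimate holds was counted on some computed cases of the class; for further cases it may hold less often.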